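Bonds to sort out in `CCOC(=O)[N-:1]/[N+:4](C)=[N:5]/C.CC(=O)[C:9]#[CH:3]>>CCOC(=O)[N:1]1[N:4](C)[N:5](C)[CH:3]=[C:9]1C(C)=O`: N5-C3 forms, N1-C9 forms, N5-N4 drops to a single bond and C3-C9 drops to a double bond. Note to self: the two old bonds lose order, and neither is cut.

The step drawn here, read from left to right, is a 1,3-dipolar cycloaddition of an azimine to an alkyne.

Starting with the azimine, `CCOC(=O)[N-:1]/[N+:4](C)=[N:5]/C`: it's an open chain of three nitrogens, running N1, N4, N5. N1 is one end. It has the formal minus charge, carries the ethyl ester group and has no hydrogen. N4 is the middle atom, with the formal plus charge and a methyl group. N5 is the other end, double-bonded to N4 as drawn, and it carries a methyl group of its own.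

The alkyne, `[CH:3]#[C:9]C(C)=O`, is a terminal one. C3 carries the hydrogen, and C9 carries the acetyl group. The reacting ends of the azimine are both nitrogen, and those of the alkyne are both carbon.

The labels fix the pairing, so keep it straight: the methyl-bearing end N5 bonds to the hydrogen-bearing C3, and the ester-bearing end N1 bonds to the acetyl-bearing C9. N4 makes no bond to carbon. It stays between N1 and N5 and keeps its methyl group.

New in the product: a five-membered ring of N1, N4, N5, C3 and C9, neutral as drawn, with its one double bond between C3 and C9. N1 now bears the ester group and C9, while C9 bears the acetyl group and N1.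

Electronic energies in the gas phase, barriers from the complex of the two partners; both levels on geometries from B3LYP-D3(BJ)/def2-SVP. The barriers here count from the complex to which the two molecules first bind: at B3LYP-D3(BJ)/def2-SVP it lies 12.7 kcal/mol below them, and from them the barrier would read -1.2 kcal/mol, a negative number. The depth of the complex is no sharp number here: in a double-zeta basis close partners borrow each other's basis functions, and that lowers both the complex and the transition state by a few kcal/mol against the separated molecules. This step's barrier reads 11.5 kcal/mol at B3LYP-D3(BJ)/def2-SVP and 17.2 kcal/mol at ωB97M-V/def2-TZVP, a move by +5.7 kcal/mol. That move has a median of +3.1 kcal/mol in its class (304 steps computed alike) and runs from +1.9 kcal/mol to +4.6 kcal/mol in eight of ten: this step lies over the upper end of that span. The barrier at B3LYP-D3(BJ)/def2-SVP with the class's median added came within 1.5 kcal/mol of the barrier at ωB97M-V/def2-TZVP in eight of ten or more of these steps: allow for as much on a next step of the class. This step's own sum, 14.6 kcal/mol, misses its barrier at ωB97M-V/def2-TZVP by 2.6 kcal/mol: more than the allowance; taken as it is, the barrier at B3LYP-D3(BJ)/def2-SVP misses that at ωB97M-V/def2-TZVP by 5.7 kcal/mol; this step is one of the 304 steps counted.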